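Two bonds have to be made in `[CH2:3]=[CH:2][CH:5]=[CH2:7].O=C1OCC[C:9]1=[CH2:6]>>O=C1OCC[C@@:9]12[CH2:7][CH:5]=[CH:2][CH2:3][CH2:6]2`: C3-C6 and C7-C9. The diene `[CH2:3]=[CH:2][CH:5]=[CH2:7]` brings C3 and C7 as its two methylene ends. The partner `[CH2:6]=[C:9]1CCOC1=O` brings C6, a methylene end, and C9, the ring carbon next to the carbonyl group. In the drawn product, C3-C2 drops to a single bond, as do C5-C7 and C6-C9, and C2-C5 rises to a double bond. C9 ends up shared by two rings: the five-membered ring to which it already belonged and a new six-membered ring made up of C3, C2, C5, C7, C9 and C6.

As drawn, from left to right, this step is a Diels-Alder reaction.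

The saddle point and the minima on both sides were optimised at B3LYP-D3(BJ)/def2-SVP. At the saddle point the reacting atoms form a ring of six atoms, and the shape is endo. Two questions are open for this one saddle point. How high is the barrier at the level of the geometries? And how far does the number differ when other levels are applied to those same geometries as single points?

The setting, unless another is named: electronic energy, B3LYP-D3(BJ)/def2-SVP, the gas phase, with a barrier measured from the separated molecules.

For the climb to the saddle point, the calculation gives a barrier of 11.4 kcal/mol at B3LYP-D3(BJ)/def2-SVP in the gas phase, in electronic energy, above the separated molecules. The step as a whole comes with a -46.4 kcal/mol reaction energy at B3LYP-D3(BJ)/def2-SVP in the gas phase, in electronic energy, between the separate, relaxed molecules of the two sides.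

The single points are taken one level at a time, beginning with M06-2X/6-311+G(d,p). On the same structures, the climb comes out as a barrier of 15.3 kcal/mol at M06-2X/6-311+G(d,p)//B3LYP-D3(BJ)/def2-SVP in the gas phase, in electronic energy, above the separated molecules. The two ends of the step are then separated by a -48.1 kcal/mol reaction energy at M06-2X/6-311+G(d,p)//B3LYP-D3(BJ)/def2-SVP in the gas phase, in electronic energy, between the separate, relaxed molecules of the two sides. Set against B3LYP-D3(BJ)/def2-SVP, M06-2X/6-311+G(d,p)//B3LYP-D3(BJ)/def2-SVP raises the barrier, counted from the separated molecules, by 3.9 kcal/mol; both barriers are in electronic energy in the gas phase.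

The remaining level is ωB97X-D/6-311+G(d,p). What does it assign to this saddle point? On those same geometries, the climb comes out as a barrier of 17.4 kcal/mol at ωB97X-D/6-311+G(d,p)//B3LYP-D3(BJ)/def2-SVP in the gas phase, in electronic energy, above the separated molecules. For the step as a whole, the corresponding figure is a -49.1 kcal/mol reaction energy at ωB97X-D/6-311+G(d,p)//B3LYP-D3(BJ)/def2-SVP in the gas phase, in electronic energy, between the separate, relaxed molecules of the two sides. Set against B3LYP-D3(BJ)/def2-SVP, ωB97X-D/6-311+G(d,p)//B3LYP-D3(BJ)/def2-SVP raises the barrier, counted from the separated molecules, by 6.0 kcal/mol; both barriers are in electronic energy in the gas phase.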